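How close can a forecast made from the drawings alone come to the calculation of this reaction?

Let us begin with what the forecaster could see, and what not. It had the structures, the bonds that change and the question; it had no number from the calculation. Here is the step as drawn: `[c:7]1(OC)ccc2[c:8](c(ccc2Cc2ccc(C(C)(C)C)cc2)[C@H](C(=O)O)C)[cH:6]1.[CH3:2]>>c1(ccc(cc1)Cc1ccc([C@@H](C)C(O)=O)[c:8]2c1C=C[C:7](OC)[C@@H:6]2[CH3:2])C(C)(C)C`

The step is an attack of a small carbon radical at a ring carbon of a six-membered aromatic ring.

Read the drawing slowly. The substrate carries, on its two fused six-membered rings, a methoxy group, a propanoic acid side chain and a tert-butylbenzyl group. C6 bears a hydrogen and stands between C7 and C8. C7 carries the methoxy group. C8 is a ring-fusion carbon, and its neighbour on the other ring carries the side chain. One bond forms, C6-C2. In the product C6 carries a hydrogen and the methyl group, C7-C6 and C8-C6 drop to single bonds, and the radical centre stands on C7.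

The forecaster reasoned that addition at C6 would disturb only one ring of the fused pair. It thought that this should make addition easier than on a simple benzene ring. The forecaster expected the methoxy group to help the new radical slightly. It thought that the methyl radical was nearly neutral in polarity, so the effect on the barrier should be small. The forecaster expected the side chain to shield the ring partly, at some cost. The tert-butylbenzyl group should have no influence, given its distance. It reasoned that joining two species into one should add an entropy penalty to the electronic barrier. It reasoned that the step should release energy and that the forming C6-C2 bond should therefore be long at the saddle point.

Now the calculation: gas-phase free energy (low modes after Grimme, 1 atm and 298 K) is meant, counted from the separate molecules. Both energies and geometries were obtained with a neural network potential, OrbMol v2.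

With that settled, the computation shows a barrier of 15.0 kcal/mol. The blind forecast of 16.5 kcal/mol for the barrier lies 1.5 kcal/mol over the calculated value. For the step as a whole there is a reaction energy of -14.5 kcal/mol, between the separate, relaxed molecules of both sides. One initial conformer underlies the barrier.

Now the geometry. The ring bonds on C6 come next, with C7-C6 at 1.37 Å in the path's first minimum and C8-C6 measuring 1.41 Å at the path's reactant end. Then come C7-C6 measuring 1.39 Å in the transition state and C8-C6 measuring 1.43 Å at the saddle. Then come C7-C6 measuring 1.49 Å at the path's product end and C8-C6 measuring 1.52 Å at the product end of the path.

That leaves the new bond, where the optimised structures have C6-C2 at 1.55 Å at the end of the path and C6-C2 measuring 2.28 Å at the saddle point. The guess of 2.30 Å for C6-C2 is 0.02 Å longer than the calculated value. The potential was built to copy ωB97M-V with def2-TZVPD. A fit to DFT on related steps raised the energy of the separated reactants by four tenths of a kcal/mol.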